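`CNC(=O)[C:2](/[CH:6]=[CH:9]\[CH:3]=[CH2:7])=[O:5]`

Note to self, reacting atoms first. O5 is a carbonyl oxygen on C2. C2 also bears C6 and a methylamide group, attached through the amide's own carbonyl carbon, which makes C2 a ketone carbon standing directly next to an amide carbonyl. C6, C9 and C3 each bear one hydrogen and no substituent, and C7 is a bare methylene end with two hydrogens. The chain runs O5, C2, C6, C9, C3, C7, with double and single bonds alternating along it. The double bond between C6 and C9 is drawn cis, with C2 and C3 on the same side of it.

The whole step as drawn: `CNC(=O)[C:2](/[CH:6]=[CH:9]\[CH:3]=[CH2:7])=[O:5]>>CNC(=O)[C:2]1=[CH:6][CH:9]=[CH:3][CH2:7][O:5]1`.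

The step drawn here, read from left to right, is a 6 pi electrocyclic ring closure.

The reactant is an open chain with no ring in it, and no bond of the amide group changes. No atom enters or leaves, and no bond breaks outright. The two ends of the chain are what join: C7-O5 forms, and it is the one new bond, linking the methylene end to the carbonyl oxygen. Along the chain, the bond orders swap. C2-O5 drops to a single bond, C9-C6 drops to a single bond, and C7-C3 drops to a single bond. C6-C2 rises to a double bond, and C3-C9 rises to a double bond.

The product, `CNC(=O)[C:2]1=[CH:6][CH:9]=[CH:3][CH2:7][O:5]1`, is a six-membered ring of five carbons and one oxygen. O5 is now a ring ether oxygen between C2 and C7, C7 is a ring methylene, and C2 bears the amide group on a ring double bond.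

Both barriers are electronic energies in the gas phase, counted from the reactant at its lowest located minimum, on geometries from B3LYP-D3(BJ)/def2-SVP.

-1.5 kcal/mol: by so much this step's barrier moves from B3LYP/def2-SVP, 22.7 kcal/mol, to B3LYP-D3(BJ)/def2-SVP, 21.2 kcal/mol.

For that change the class's median is -1.5 kcal/mol over 171 steps computed alike; eight of ten lie between -3.3 kcal/mol and -1.0 kcal/mol; this step lies inside that span.

What to allow for on a next step of this class computed alike: 1.8 kcal/mol around the barrier at B3LYP/def2-SVP with the class's median added, as in eight of ten or more of these steps.

For this step too the sum came within the allowance: 21.2 kcal/mol, 0.0 kcal/mol from its barrier at B3LYP-D3(BJ)/def2-SVP.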